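In `C[SiH2:5][O:8]/[CH:2]=[CH:4]\[C:6](C)=[O:3]>>C[SiH2:5][O:3]/[C:6](C)=[CH:4]\[CH:2]=[O:8]`, the bond to be made is O3-Si5 and the bond to be broken is O8-Si5. As drawn, from left to right, this step is a 1,5-shift of a silyl group between the two oxygens of a silyl enol ether of a 1,3-dicarbonyl compound.

The reactant, `C[SiH2:5][O:8]/[CH:2]=[CH:4]\[C:6](C)=[O:3]`, carries the silyl group on O8. Si5 bears one methyl group and two hydrogens, and its fourth bond goes to O8. O8 is bonded to Si5 and to C2, so this oxygen has two single bonds. C2 bears one hydrogen and stands in a double bond to C4, which also bears one hydrogen. C4 is joined by a single bond to C6. C6 bears a methyl group and stands in a double bond to O3, so that end of the molecule is a ketone, and O3 is bonded to C6 alone. The reacting atoms thus form a chain of five, O8, C2, C4, C6 and O3, with Si5 attached at the O8 end. As drawn, O8 and C6 stand cis across the C4-C2 double bond.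

The silyl group passes from O8 to O3 with its methyl group and two hydrogens unchanged. Four bonds of the chain change their order: C6-C4 rises to a double bond, C4-C2 drops to a single bond, C2-O8 rises to a double bond, and O3-C6 drops to a single bond.

The product, `C[SiH2:5][O:3]/[C:6](C)=[CH:4]\[CH:2]=[O:8]`, is an isomer of the reactant. What is new in it is a silyl enol ether at the O3 end, where C6 bears the methyl group and the silylated oxygen, and an aldehyde at the O8 end, where O8 is bonded to C2 alone. As drawn, O3 and C2 stand cis across the C6-C4 double bond.

Both barriers count from the reactant at its lowest located minimum, at B3LYP-D3(BJ)/def2-SVP, with geometries and harmonic frequencies of that level, as an ideal gas at 298.15 K and 1 atm; in this class one molecule passes through the saddle point. Added here are the changes in zero-point energy and thermal enthalpy and the entropy term, which is minus the temperature times the change in entropy. This reaction's barrier: 6.0 kcal/mol in electronic energy, 7.3 kcal/mol in free energy; the correction is +1.3 kcal/mol. The entropy term alone comes to +1.9 kcal/mol: a single molecule keeps its translation and nearly all its rotation on the way to the saddle point. In the 106 reactions counted for this class the median correction is +1.2 kcal/mol, four in five from +0.4 kcal/mol to +2.2 kcal/mol; here it lies inside that range. What to try on a further reaction of the class: add 1.2 kcal/mol, allow a margin of 1.0 kcal/mol; at least four cases in five stayed inside that. Here: 7.2 kcal/mol by the sum, 7.3 kcal/mol by the calculation: 0.1 kcal/mol apart, inside the margin.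

How often such an estimate holds was counted on some computed cases of the class; for further cases it may hold less often.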